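`O[C@@H:4]([NH2:8])[CH2:7][OH:9]`

C4 carries a hydroxyl group, the amino group N8 and a hydrogen, and it is joined to C7. C7, its neighbour, is a methylene carbon bearing the hydroxyl group O9. The reaction as drawn is `O[C@@H:4]([NH2:8])[CH2:7][OH:9]>>O[CH:4]([OH:9])[CH2:7][NH2:8]`. The amino group and the hydroxyl group O9 trade places, so C4 ends up with two hydroxyl groups and C7 with the amino group. C4-N8 breaks and C7-O9 breaks, while C7-N8 forms and C4-O9 forms. The reacting atoms make up a ring of four atoms at the transition state.

From the structures one would expect a single exchange of two sigma bonds across the carbon-carbon bond, with no intermediate. The forecaster reasoned that both migrating groups would have to pass through bridged, three-centre geometries at once. The forecaster concluded that the barrier would be set by this bridged transition state and not by the driving force. The forecaster argued that nitrogen would be the better bridging atom. The forecaster reasoned that an early break of C7-O9 would leave a poorly stabilised primary carbocation at C7. The forecaster concluded that C7-N8 would form ahead of the break in C7-O9, and that the oxygen shift would be completed in a second phase behind the transition state. With both groups partly bonded to both carbons, the transition state should lie centrally. The forecaster pictured the nitrogen-first motion and the oxygen shift as two recognisable stages of a path through the single transition state.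

In the calculation, energies are given in electronic energy at B3LYP-D3(BJ)/def2-SVP in the gas phase, unless something else is named, and a barrier is counted from the minimum at the reactant end of the path. For the bonds, by bond order is meant the Wiberg bond order in the IAO basis, by charge the IAO charge. Take the distances C7-N8 and C4-O9, the two new bonds: at 2% of the stretch of the path in which the bonds change the electronic energy at B3LYP-D3(BJ)/def2-SVP in the gas phase is 23.6 kcal/mol above the minimum at the reactant end of the path, with C7-N8 at 2.20 Å (bond order 0.05), C4-O9 at 2.35 Å (0.02), C7-O9 at 1.53 Å (0.91), C4-N8 at 1.52 Å (0.94).

Where does the transition state lie? The transition state lies at 49% of the stretch of the path in which the bonds change. The blind forecast that the transition state would be central holds: judged by how far the bond changes have come at the transition state, 50% on average (under 40% early, over 60% late), the transition state is central; the per cent of the stretch says where it lies on the way, which is another measure.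

The climb to that transition state comes out as a barrier in electronic energy above the minimum at the reactant end of the path at ωB97M-V/def2-TZVP//B3LYP-D3(BJ)/def2-SVP in the gas phase that comes to 96.8 kcal/mol. Beside it stands a barrier in electronic energy above the minimum at the reactant end of the path at B3LYP-D3(BJ)/def2-SVP in the gas phase that comes to 98.0 kcal/mol. The blind forecast of 60.0 kcal/mol for the barrier in electronic energy above the minimum at the reactant end of the path at B3LYP-D3(BJ)/def2-SVP in the gas phase lies 38.0 kcal/mol under the calculated value.

Do the four bonds change together or one after the other? Along the path C7-O9 changes before C4-O9. C7-O9 is half changed at 38% of the stretch of the path in which the bonds change, while C4-O9 is half changed at 66% of that stretch. The blind forecast that C7-N8 would change before C7-O9 along the path stays open: the calculation does not settle it. As for the shape of the path, the forecast that the path would run in two stages does not hold: along the path the bonds change in one stage.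

Attention then goes to C7-O9 and C4-N8, the two bonds that break: at 99% of the stretch of the path in which the bonds change the electronic energy at B3LYP-D3(BJ)/def2-SVP in the gas phase is 24.4 kcal/mol above the minimum at the reactant end of the path, with C7-N8 at 1.46 Å (bond order 1.00), C4-O9 at 1.64 Å (0.82), C7-O9 at 2.31 Å (0.02), C4-N8 at 2.28 Å (0.04).

The point at 99% of that stretch is not the path's end: its energy stands 26.2 kcal/mol above the minimum at the product end of the path. The step carries a reaction energy of -1.8 kcal/mol in electronic energy between the minima at the two ends of the path at B3LYP-D3(BJ)/def2-SVP in the gas phase.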